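Look at the groups around the reacting atoms in `O=[C:9]1O[CH:5]=[C:2](O)[CH:3]1O>>O=[C:9]1O[CH:5]1/[C:2](O)=[CH:3]/O`. On the left is a five-membered cyclic ester. C9 is its carbonyl carbon, and it also carries the ring oxygen. C3, next door to C9, bears a hydroxyl group and one hydrogen. C2 bears a second hydroxyl group and is double-bonded to C5, which holds one hydrogen and the ring oxygen. On the right, C9, C5 and that oxygen make up a three-membered ring, and C5 carries a two-carbon chain with a hydroxyl group on each carbon.

Reading the two drawings against each other, C9 changes partner. C9-C5 forms and C3-C9 breaks in the same step. C3-C2 rises to a double bond and C2-C5 drops to a single bond. At the saddle point the reacting atoms C9, C5, C2 and C3 form a ring of four atoms. That saddle point and the minima on both sides were optimised at B3LYP-D3(BJ)/def2-SVP, and every other level here is a single point on those geometries.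

A barrier quoted in a paper is always a barrier at some level. As a bench chemist I want to ask two plain things. How high is the barrier for this one saddle point? How far does the number differ from level to level? Energies are given in electronic energy at B3LYP-D3(BJ)/def2-SVP in the gas phase, unless something else is named, and a barrier is counted from the minimum at the reactant end of the path.

The calculation starts from a 70.7 kcal/mol barrier in electronic energy above the minimum at the reactant end of the path at B3LYP-D3(BJ)/def2-SVP in the gas phase. The first single point gives a 70.3 kcal/mol barrier in electronic energy above the minimum at the reactant end of the path at B3LYP/def2-SVP//B3LYP-D3(BJ)/def2-SVP in the gas phase. A second single point brings a 72.9 kcal/mol barrier in electronic energy above the minimum at the reactant end of the path at M06-2X/def2-TZVP//B3LYP-D3(BJ)/def2-SVP in the gas phase. The third stands at a 72.9 kcal/mol barrier in electronic energy above the minimum at the reactant end of the path at ωB97M-V/def2-TZVP//B3LYP-D3(BJ)/def2-SVP in the gas phase.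

Now the other end of the path. What does it cost to trade the five-membered ring for the three-membered one? The optimised minima come out with a 26.4 kcal/mol reaction energy in electronic energy between the minima at the two ends of the path at B3LYP-D3(BJ)/def2-SVP in the gas phase. The first single point has a 25.6 kcal/mol reaction energy in electronic energy between the minima at the two ends of the path at B3LYP/def2-SVP//B3LYP-D3(BJ)/def2-SVP in the gas phase. The second has a 26.8 kcal/mol reaction energy in electronic energy between the minima at the two ends of the path at M06-2X/def2-TZVP//B3LYP-D3(BJ)/def2-SVP in the gas phase. The third has a 27.0 kcal/mol reaction energy in electronic energy between the minima at the two ends of the path at ωB97M-V/def2-TZVP//B3LYP-D3(BJ)/def2-SVP in the gas phase.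

Back to the barrier, with each single point set against the level of the geometry, in the same order. Going from B3LYP-D3(BJ)/def2-SVP to B3LYP/def2-SVP//B3LYP-D3(BJ)/def2-SVP, in electronic energy in the gas phase, moves the barrier, counted from the minimum at the reactant end of the path, by 0.4 kcal/mol, which counts as about the same. For the second single point, going from B3LYP-D3(BJ)/def2-SVP to M06-2X/def2-TZVP//B3LYP-D3(BJ)/def2-SVP, in electronic energy in the gas phase, raises the barrier, counted from the minimum at the reactant end of the path, by 2.2 kcal/mol. And for the third, going from B3LYP-D3(BJ)/def2-SVP to ωB97M-V/def2-TZVP//B3LYP-D3(BJ)/def2-SVP, in electronic energy in the gas phase, raises the barrier, counted from the minimum at the reactant end of the path, by 2.2 kcal/mol.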